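Here is the problem as it is set. Take the step `C=[C:3](C)[C:4](=O)[C@@H:8](C)[C:5](=O)O>>C[CH:8]=[C:4]=O.C=[C:3](C)[C:5](=O)O`. How high is the barrier above the reactant, and which of C5-C3 and C8-C5 is further along at the transition state? Give the answer in the following convention. The RGD1 data set gives the saddle point and the energies: electronic energies at B3LYP-D3/TZVP in the gas phase, each side as the set optimised it, each molecule on its own. Ours, on the set's geometries, are the bond orders (Wiberg, IAO basis) and the IAO charges, at B3LYP-D3(BJ)/def2-SVP. The set assigned the saddle point to this reaction with a trained classifier, and it reports no path followed from it at a DFT level.

Now look at the structures with me. In the reactant, C3 is bonded to the ketone carbon C4, C4 to C8, and C8 to the carboxyl carbon C5. In the products, C3 is bonded to C5, while C8 and C4 stand in the other molecule. So C5-C3 forms, C4-C3 breaks and C8-C5 breaks, and C8-C4 rises to a double bond. What kind of transition state is this? The reacting atoms form a ring of four atoms.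

How would you estimate it from the drawing alone? The forecaster reasoned that two strong carbon-carbon bonds must stretch in a four-centre arrangement with no hydrogen transfer and no lone pair to help, so it expected a very high barrier. The forecaster thought that the reaction energy would add to that intrinsic cost. It reasoned that C4-C3 should be stretched beyond a normal single bond. The forecaster expected C5-C3 to be partly made, because C8-C5 would have to weaken to free a valence at C5.

What does the calculation say on the climb? It comes out as an 85.7 kcal/mol barrier above the reactant. On that height, the blind forecast of 92.0 kcal/mol for the barrier came out 6.3 kcal/mol too high. The two sides differ by a reaction energy of 24.8 kcal/mol. For the way back you have a 60.9 kcal/mol reverse barrier above the separate products.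

And the geometry? The optimised saddle point shows lengths of 1.75 Å for C5-C3 and 1.61 Å for C8-C5 and 2.06 Å for C4-C3 at the transition state. The forecast of 1.95 Å for C5-C3 came out 0.20 Å too long. For the breaking bond at the ketone carbon: the forecast of 2.00 Å for C4-C3 came out 0.06 Å too short, which counts as a hit.

How far has each bond come? In shares of bond order, C5-C3 has made 66% of its change in bond order, and C8-C5 has made 17% of its change in bond order. At the transition state, C8-C5 is less advanced than C5-C3.

Answer: a barrier of 85.7 kcal/mol above the reactant at B3LYP-D3/TZVP; C5-C3 further along than C8-C5 at the transition state.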